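A: Start with what the forecaster could see. It had the structures, `C=[C:8]([CH:9]=O)[CH:3]=O` going to `C=C=C=O` and `C=O`, the bonds that change, and the method. It had no number from the calculation.

B: Then read the structures with me. Which atoms matter?

A: C8 carries a methylene group and two formyl groups, one at C9 and one at C3. H9 sits on C9. In the labelled form the step is `C=[C:8]([CH:9]=O)[CH:3]=O>>C=[C:8]=[C:9]=O.O=[CH2:3]`. C9-H9 breaks, C3-H9 forms, and C8-C3 breaks. C3 leaves with its oxygen, its own hydrogen and H9.

B: And the reacting atoms?

A: C8, C9, H9 and C3. They form a ring of four atoms at the transition state.

B: What did the forecaster make of that ring?

A: The forecaster reasoned that a hydrogen passing between two carbons that both hang on C8 would have poor overlap at both ends. It expected that to be costly. The forecaster thought that rebuilding one carbonyl group and the methylene double bond into a cumulene would add to the cost. It expected some help from conjugation with the methylene group and from the oxygen on C9, but it judged that neither would take much off. The barrier it guessed was therefore high.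

B: And the position of the saddle point?

A: The forecaster assumed that the cumulene would form at a cost in energy. From that it inferred that the transition state should be late. It pictured the carbon-carbon bond to C3 as mostly gone and the bond from C9 to H9 as stretched.

B: Then the geometry comes next. What does the carbon-hydrogen bond at C9 look like?

A: It starts with C9-H9 at 1.12 Å at the reactant end of the path. The optimised saddle point has C9-H9 at 1.86 Å at the transition state. On that distance, the forecast of 1.38 Å for C9-H9 is 0.48 Å shorter than the calculated value.

B: Where is H9 relative to C3 at that point?

A: The structure shows C3-H9 at 1.30 Å, against C3-H9 at 1.12 Å at the product end of the path.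

B: Now the carbon-carbon bond.

A: The reactant minimum has C8-C3 at 1.49 Å at the reactant end of the path, and at the saddle point the calculation finds C8-C3 at 1.56 Å at the transition state. The forecast of 2.10 Å for C8-C3 is 0.54 Å longer than the calculated value.

B: Lengths are one view of it. How do the bond orders read?

A: A word on definitions: charges are IAO charges and bond orders are Wiberg bond orders in the IAO basis, at B3LYP-D3(BJ)/def2-SVP. In those terms C9-H9 has covered 82% of the way to its product bond order at the transition state, and C3-H9 has covered 66% of the way to its product bond order. For the third bond, C8-C3 has covered 16% of the way to its product bond order.

B: What about the sequence along the path?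

A: Along the path C8-C3 lags behind C9-H9, and along the path C8-C3 lags behind C3-H9. Still, the path runs in one stage.

B: Does C9 show the departure of H9 in its charge?

A: The computed values are a charge of 0.25 e on C9 at the reactant end of the path and a charge of 0.46 e on C9 at the transition state.

B: How far along is the saddle point overall?

A: On average the three forming and breaking bonds stand at 55% of their change in bond order. As to where that places it, the blind forecast that the transition state would be late does not hold: the transition state is central.

B: That leaves the energies. What is the convention?

A: Throughout, barriers are counted from the minimum at the reactant end of the path; unless something else is named they are given in electronic energy, in the gas phase, at M06-2X/def2-TZVP//B3LYP-D3(BJ)/def2-SVP. The two fragments come out with a reaction energy of 42.1 kcal/mol in electronic energy between the minima at the two ends of the path at M06-2X/def2-TZVP//B3LYP-D3(BJ)/def2-SVP in the gas phase.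

B: And the height of the climb, across the methods?

A: With the saddle point and the minima on both sides kept as optimised at B3LYP-D3(BJ)/def2-SVP, the barrier in electronic energy above the minimum at the reactant end of the path in the gas phase comes to 72.3 kcal/mol at B3LYP-D3(BJ)/def2-SVP, 76.1 kcal/mol at ωB97M-V/def2-TZVP and 75.8 kcal/mol at M06-2X/def2-TZVP. Set against that last figure, the blind forecast of 68.0 kcal/mol for the barrier in electronic energy above the minimum at the reactant end of the path at M06-2X/def2-TZVP//B3LYP-D3(BJ)/def2-SVP in the gas phase lies 7.8 kcal/mol under the calculated value.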